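How high is the barrier for this nickel step? Here is the step: `[Ni:5](<-[C:4]1N(C=CN1c1c(C)cccc1C)c1c(cccc1C)C)([Cl:3])[CH2:6][CH2:1]c1sc(c(c1C)C(c1ccc(Cl)cc1)=O)N>>[NiH:5]<-1(<-[CH2:6]=[CH:1]1c1c(C)c(C(=O)c2ccc(cc2)Cl)c(s1)N)([Cl:3])<-[C:4]1N(C=CN1c1c(cccc1C)C)c1c(C)cccc1C`. The step is the loss of a beta hydrogen from a nickel alkyl to the metal. The ligands of Ni5 at the start include a dixylyl imidazolylidene carbene and chloride. Both geometries and energies were produced by a neural network potential, OrbMol v2. Back on the drawing, C6 is the methylene carbon on Ni5, and C6 is bonded to C1. C1 carries H1 and a thiophene ring, and that ring holds an amino group, a methyl group and a ketone leading to a chlorophenyl ring. In the drawing Ni5-H1 forms while C1-H1 breaks; C1 joins Ni5 as part of the bound alkene. At the start H1 and C1 are held by Ni5 in an agostic contact, which the drawing omits. This is one step of the cycle, from a complex treated as formed. At the start C6 stands across Ni5 from C4, at the end the former H1 from Cl3; forms with the ligands rearranged were not examined. All three points were computed with paired spins, as a singlet.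

The forecaster had the drawing, the kind of step, the method and a note on the starting form, but no number. The forecaster began from the contact already in place and reasoned that much of the approach work had been paid, leaving mainly a slide of H1 from C1 onto the metal while C1 and C6 grew into an alkene. The forecaster judged that this pointed to a small barrier, of the sort a first-row metal with a vacant site tends to give. The strongly donating carbene at C4 seemed to weaken Ni5-C6, which favoured turning the alkyl into a looser alkene, and the chloride looked like a weak partner for the new hydride, which helped as well. The xylyl flanks crowded the metal, but the forecaster thought they would change little along such a short motion. The electron-rich aminothienyl group on C1 seemed able to carry the partial positive charge as hydrogen left, with the acyl group tempering this only slightly and the bulk, ring methyl included, mildly resisting alkene coordination. With the hydride-alkene form probably near or slightly above the start, the forecaster pictured a fairly product-like saddle point with Ni5-H1 already short.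

Now for the calculation. OrbMol v2 aims to copy ωB97M-V/def2-TZVPD, and a small network taught at this level on similar steps corrected the electronic energies. The electronic energies include no zero-point energy, while a hydrogen moves in this step. Energies are gas-phase electronic energy, measured from the starting minimum. The step has a barrier of 2.3 kcal/mol. A single starting conformer lies behind the barrier. On the barrier the forecaster offered 5.0 kcal/mol, which is 2.7 kcal/mol too high. End minus start comes to -0.9 kcal/mol, and the two count as level. One barrier of the step, forward or back, is near the method's error.

Next comes the geometry, starting at the breaking bond. Before the step C1-H1 is 1.24 Å. The saddle-point length of C1-H1 is left out, as the method fixes it less well. Ni5-C1 is 2.11 Å before the step. C6-C1 goes from 1.47 Å before the step to 1.40 Å at the transition state and to 1.36 Å after the step. Before the step Ni5-C6 is 1.89 Å, at the saddle point 2.00 Å. Then the ligands held on the metal go into the notes. At the transition state Ni5-C4 stands at 1.91 Å; it is 1.95 Å before the step and 1.87 Å after the step. Ni5-Cl3 comes to 2.23 Å in the transition structure, against 2.18 Å before the step and 2.26 Å after the step. At the transition state the angle C4-Ni5-H1 comes to 85°; it is 88° before the step and 80° after the step. Last comes the forming bond, the one length the forecaster named. Before the step Ni5-H1 is 1.59 Å, at the saddle point 1.45 Å, after the step 1.45 Å. For Ni5-H1 in the transition structure the guess was 1.48 Å, 0.03 Å too long.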